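Question: in `CCOC(=O)[CH-:9][S@+:1](C)[CH2:5][CH:8]=[CH2:6]>>CCOC(=O)[C@@H:9]([CH2:6][CH:8]=[CH2:5])[S:1]C`, which bonds have to be made and broken, what sits at the reacting atoms, and how far does the barrier of this step depend on the way it is calculated?

Answer: the bond C6-C9 has to be made and the bond C5-S1 has to be broken. As drawn, from left to right, this step is a [2,3]-sigmatropic rearrangement of an allylic sulfonium or ammonium ylide.

The reactant is one molecule with two formal charges on neighbouring atoms: S1 carries the positive charge and C9 the negative one, and the molecule as a whole is neutral. S1 has three carbon neighbours, namely a methyl group, C9 and C5, and its configuration is defined in the drawing. C9 carries one hydrogen and the ethyl ester group, whose carbonyl carbon is bonded directly to it. C5 is the methylene end of the allyl chain on sulfur; it is bonded to C8, a carbon with one hydrogen, and C8 is joined by the drawn double bond to C6, the terminal methylene. The reacting atoms thus form a chain C9, S1, C5, C8, C6, and the two ends of that chain, C9 and C6, are the atoms that become bonded. In the same step C8-C5 rises to a double bond and C6-C8 drops to a single bond. Reactant and product are isomers. The product carries the new bond C6-C9 and the new double bond C8-C5, and both formal charges are gone. C9 now bears a hydrogen, the ester group, S1 and C6, and it is the stereocentre of the product; S1 is a neutral sulfide sulfur with the methyl group and C9 as its two neighbours; C5 is the terminal methylene of a new vinyl end.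

Electronic energies in the gas phase, barriers from the reactant at its lowest located minimum; both levels on geometries from B3LYP-D3(BJ)/def2-SVP. Between B3LYP-D3(BJ)/def2-SVP and B3LYP-D3(BJ)/def2-TZVP this step's barrier moves by +2.4 kcal/mol: from 8.0 kcal/mol to 10.4 kcal/mol. Of its class 31 steps are computed alike: for them that move has a median of +1.7 kcal/mol, and eight of ten lie between -0.1 kcal/mol and +2.3 kcal/mol: this step lies over the upper end of that span. For a next step of this class computed alike: add the class's median to the barrier at B3LYP-D3(BJ)/def2-SVP and allow for 1.8 kcal/mol: in eight of ten or more of these steps the sum lay that near the barrier at B3LYP-D3(BJ)/def2-TZVP. For this step too the sum came within the allowance: 9.7 kcal/mol, 0.7 kcal/mol from its barrier at B3LYP-D3(BJ)/def2-TZVP; that allowance is the span's longer side: a step can lie beyond the nearer end of the span and within the allowance; taken as it is, the barrier at B3LYP-D3(BJ)/def2-SVP misses that at B3LYP-D3(BJ)/def2-TZVP by 2.4 kcal/mol; this step is itself among the 31 steps counted.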